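What could the forecaster see, and what not? It saw the structures and the bonds that change, and the numbers of the calculation were hidden from it. The reaction as drawn is `c1ccc(cc1[CH:11]=[O:5])OCc1ccc2c(c1)[n+]([O-])on2.[OH:1][C:9]([C@@H]1CCC[N:10]1[C:3]1CCOC[CH:2]=1)=O>>c1([C@@H:11]([OH:5])[C@@H:2]2/[C:3](CCOC2)=[N+:10]2/CCC[C@H]2[C:9](=O)[O-:1])cccc(OCc2cc3[n+](onc3cc2)[O-])c1`. The change drawn is an addition of a proline enamine to an aldehyde.

Start with what the drawing itself settles. On the left, C11 is the aldehyde carbon and carries O5, C2 is doubly bonded to C3, N10 sits on C3, and H1 sits on O1 of the acid group. On the right, C11-C2 is a new bond, C3-C2 becomes single, N10-C3 turns into a double bond, and O5-C11 turns into a single bond. H1 has left O1 and is bonded to O5, and the acid group has become a carboxylate. The drawing leaves two questions open: how high is the barrier, and where does H1 stand between the two oxygens at the transition state?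

The forecaster pictured a cyclic arrangement that should hold acid, aldehyde and enamine together. The forecaster judged the aryl aldehyde to be moderately electrophilic and the enamine to be a competent donor. It reasoned that charge separation should be costly in the gas phase. It also reasoned that internal proton transfer should neutralise the developing alkoxide and keep the barrier in check. The forecaster assumed that associated partners would lose little entropy, and it thought that tightening the cycle should add some free energy.

For the proton, the forecaster reasoned that the developing alkoxide at O5 should be strongly basic. It expected H1 to sit about equally far from both oxygens. The forecaster thought the bond to O5 should be marginally the longer one, because the new carbon-carbon bond would be incomplete.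

The height of the barrier comes first, and it needs a stated basis. The origin of both geometries and energies is OrbMol v2, a neural network potential. Barriers start from the complex of the two partners, in gas-phase free energy (298 K and 1 atm, low modes treated after Grimme). The calculation arrives at a barrier that comes to 18.6 kcal/mol; the blind guess of 13.0 kcal/mol for the barrier ended up 5.6 kcal/mol too low. And how do the two sides of the step compare? They differ by a reaction energy of 6.7 kcal/mol between the minima at either end. Just one starting arrangement and conformer of the partners was followed.

Now the saddle point itself. GFN2-xTB yielded the Wiberg bond orders. What has to be known here is how far each bond has changed. Around the new carbon-carbon bond, the computed structure has C11-C2 with a bond order of 0.44 at the transition state, C3-C2 with a bond order of 1.31 and N10-C3 with a bond order of 1.40. On the oxygen side it shows O5-C11 with a bond order of 1.38 and O1-C9 with a bond order of 1.27. For the proton, the same structure holds H1-O1 with a bond order of 0.59 and O5-H1 with a bond order of 0.24.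

Bond orders are one measure, and distances are the other. The saddle point has C11-C2 at 1.95 Å in the transition state, set beside a C11-C2 length of 1.57 Å at the path's end.

How far has H1 moved from O1? The reactant has H1-O1 at 0.98 Å in the path's first minimum, and the saddle point has H1-O1 measuring 1.08 Å in the transition structure. The forecast of 1.20 Å for H1-O1 was 0.12 Å too long.

And how close does H1 stand to O5? The product has O5-H1 at 0.99 Å at the end of the path, and the saddle point has O5-H1 measuring 1.36 Å at the transition state. The guess of 1.23 Å for O5-H1 came out 0.13 Å too short. The potential imitates ωB97M-V/def2-TZVPD. The energy of the saddle point was lowered by three tenths of a kcal/mol, a shift fitted to DFT on similar steps.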